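Which bonds change in the step `Cl[C:1]#[N+:9][O-:6].CC[C:7]#[C:4]C(=O)OC>>CC[c:7]1[o:6][n:9][c:1](Cl)[c:4]1C(=O)OC`, and how high is its barrier?

The ring of reacting atoms at the saddle point has five members: C1, N9 and O6 from one partner, C7 and C4 from the other. One partner, `[O-:6][N+:9]#[C:1]Cl`, is a nitrile oxide. Its C1 carries the chlorine and is triply bonded to N9; N9 carries the formal positive charge; O6, singly bonded to N9, carries the formal negative charge. The ends of this three-atom chain are C1 and O6. The other partner, `CC[C:7]#[C:4]C(=O)OC`, is an alkyne. Its C7 and C4 share the triple bond, C7 carries the ethyl group, and C4 carries the methyl ester group.

Each end of the chain needs one alkyne carbon for a ring to close, and the product as drawn, `CC[c:7]1[o:6][n:9][c:1](Cl)[c:4]1C(=O)OC`, shows which one. C1 is joined to C4, and O6 is joined to C7. So the carbon with the chlorine binds the carbon with the ester group, and the oxygen binds the carbon with the ethyl group. Two bonds form and none breaks: nothing leaves, and every atom of both partners stays in the product.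

The product's five-membered ring runs from O6 to N9, C1, C4, C7 and back to O6. Its three carbons stand in a row, with the ester group on the middle one, C4, the chlorine on C1 and the ethyl group on C7. The product carries no formal charges on N9 or O6. What remains is the height of the saddle point between the complex of the partners and this ring.

Energies are electronic, at B3LYP-D3(BJ)/def2-SVP; the barrier is counted from the complex of the two partners; each number in a solvent rests on single points at the gas-phase geometries and is set against the gas phase; 0.5 kcal/mol or less counts as about the same. The calculation gives a barrier of 12.1 kcal/mol in the gas phase for this step. The conductor-like model raises the barrier by 1.0 kcal/mol in acetonitrile and raises it by 0.5 kcal/mol in toluene: the second counts as about the same as in the gas phase. SMD raises the barrier by 0.8 kcal/mol in acetonitrile and raises it by 0.5 kcal/mol in toluene: the second counts as about the same as in the gas phase. For each solvent the two continuum models, the conductor-like one and SMD, give barriers within 0.5 kcal/mol of each other. The charges are IAO charges.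

The labelled atoms are C1, N9 and O6 of the nitrile oxide and C4 and C7 of the alkyne: at them C1-C4 and O6-C7 form, C1-N9 drops to a double bond, C4-C7 drops to a double bond, and N9-O6 is drawn as a single bond on both sides of the arrow. The labelled atoms bear 0.18 e less charge, whatever its sign, at the transition state than at the reactant end of the path. In every 100 steps computed alike whose labelled atoms bear over 0.10 e less charge, signs aside, at the transition state, acetonitrile in the conductor-like model lowers the barrier in 31, raises it in 33 and leaves it about the same in 36: this step belongs to the 33 with the higher barrier; in SMD acetonitrile raises this step's barrier.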